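We begin with the groups around the reacting atoms, as drawn here: `COC[N@H+:5](C)[BH3-:6].[CH2:7]=[O:4]>>COC[N:5](C)[BH2:6].[CH3:7][OH:4]`. N5 carries a methyl group, a methoxymethyl group, H5 and B6. B6 carries H6 and two other hydrogens. The drawing puts a formal plus on N5 and a formal minus on B6. C7 carries two hydrogens and a double bond to O4.

The step drawn here, read from left to right, is a transfer of two hydrogens from an amine borane to a carbonyl group.

Partner A is `[BH3-:6][N@@H+:5](C)COC`, which bears H5, N5, B6 and H6, and partner B is `[CH2:7]=[O:4]`, which bears O4 and C7.

On our board, two bonds form, H5-O4 and H6-C7, and two break, H5-N5 and B6-H6. C7-O4 drops to a single bond. On the right, N5 and B6 are still joined, and the formal charges are gone.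

What should happen, going by the structures alone? The forecaster reasoned that H6 would move as a hydride to C7. It reasoned that H5 would move as a proton to O4. The forecaster judged that the unhindered and electrophilic C7 would keep the barrier in check. It thought that the ether oxygen would have small effects that should roughly offset each other.

The forecaster expected the hydride transfer to be the heavier lift. It reasoned that B6-H6 would start long and weak and that the new carbon-hydrogen bond would be strong. It expected B6-H6 to be substantially stretched. It expected the proton transfer to trail, since O4 would become strongly basic only once the hydride had begun to arrive at C7. It expected H5-N5 to be only modestly stretched. The forecaster concluded that B6-H6 would be further along than H5-N5.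

Now we draw the transition state. The optimised structure has 1.39 Å for H5-O4 and 1.36 Å for H6-C7 and 1.13 Å for H5-N5 and 1.39 Å for B6-H6 at the transition state. For the nitrogen end, the forecast of 1.14 Å for H5-N5 was 0.01 Å too long, which counts as a hit. The forecast of 1.38 Å for B6-H6 was 0.01 Å too short, which counts as a hit.

Where did the two breaking bonds start? The path opens with an H5-N5 distance of 1.03 Å at the reactant end of the path and a B6-H6 distance of 1.23 Å.

Distances alone leave us comparing unlike bonds, so we want a common yardstick. For that, the charges are IAO charges and the bond orders are of Wiberg's kind, in the IAO basis, at B3LYP-D3(BJ)/def2-SVP.

How far has each bond travelled? H5-N5 has made 26% of its change in bond order at the transition state, and B6-H6 has made 50% of its change in bond order. The blind forecast that B6-H6 would be further along than H5-N5 at the transition state holds: at the transition state, H5-N5 is less advanced than B6-H6. Turning to the forming pair, H5-O4 has made 26% of its change in bond order at the transition state, and H6-C7 has made 47% of its change in bond order. B6-H6 and H6-C7 are about equally far along at the transition state. The four forming and breaking bonds have made 37% of their change in bond order on average at the transition state, and this is an early transition state. Along the path the bonds change in one stage.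

Which partner gives electrons on the way to this point? We read that partner A has given up 0.30 e of charge at the transition state, and partner B has taken up 0.30 e of charge at the transition state.

Before we write any energy on the board, we fix the convention: unless something else is named, barriers are counted from the complex of the two partners and given in electronic energy, in the gas phase, at ωB97M-V/def2-TZVP//B3LYP-D3(BJ)/def2-SVP.

What does it cost to bend each partner into shape? Partner A asks for 19.0 kcal/mol of electronic energy to distort partner A into its transition-state shape at B3LYP-D3(BJ)/def2-SVP in the gas phase. Partner B asks for 13.1 kcal/mol of electronic energy to distort partner B into its transition-state shape at B3LYP-D3(BJ)/def2-SVP in the gas phase. Between the two bent partners we then have an electronic interaction energy of -36.3 kcal/mol between the two distorted partners at the transition state at B3LYP-D3(BJ)/def2-SVP in the gas phase.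

How high is the step itself? The calculation gives a barrier that comes to 12.9 kcal/mol above the complex of the two partners, in electronic energy at ωB97M-V/def2-TZVP//B3LYP-D3(BJ)/def2-SVP in the gas phase. The blind forecast of 17.0 kcal/mol for the barrier in electronic energy above the complex of the two partners at ωB97M-V/def2-TZVP//B3LYP-D3(BJ)/def2-SVP in the gas phase was 4.1 kcal/mol too high.

And where does the step end? The path closes with a -21.0 kcal/mol reaction energy between the minima at the two ends of the path, in electronic energy at ωB97M-V/def2-TZVP//B3LYP-D3(BJ)/def2-SVP in the gas phase.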